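Question: for the rearrangement `C[C:9](=[CH2:7])[O:2][CH2:8]/[CH:3]=[CH:5]/C(F)(F)F>>C[C:9]([CH2:7][C@@H:5](C(F)(F)F)[CH:3]=[CH2:8])=[O:2]`, what does "the barrier" mean, and which numbers can be quoted for it?

The bonds change within a ring of six reacting atoms, which takes the shape of a chair at the transition state: O2, C9, C7, C5, C3 and C8. Going round this ring in the drawn structures, C7-C5 forms and O2-C8 breaks. C9-O2 rises to a double bond and C8-C3 rises to a double bond, while C7-C9 drops to a single bond and C3-C5 drops to a single bond. The reactant `[CH2:7]=[C:9](C)[O:2][CH2:8]/[CH:3]=[CH:5]/C(F)(F)F` is one molecule, an enol ether carrying an allyl group with a trifluoromethyl group on C5; the product `[CH2:8]=[CH:3][C@@H:5]([CH2:7][C:9](C)=[O:2])C(F)(F)F` is a ketone in which C5 has become a stereocentre. How high is the saddle point between them? How does the answer depend on the kind of energy that is quoted, and on the point from which the climb is counted?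

A convention comes before any value: the level is ωB97M-V/def2-TZVP//B3LYP-D3(BJ)/def2-SVP in the gas phase and the energies are given in electronic energy, unless something else is named; a barrier is counted from the reactant at its lowest located minimum. Under it, the calculation finds a barrier in electronic energy above the reactant at its lowest located minimum at ωB97M-V/def2-TZVP//B3LYP-D3(BJ)/def2-SVP in the gas phase that comes to 32.5 kcal/mol.

Now the kind of energy. With the vibrational ground level included, going from electronic energy to electronic energy with zero-point energy at B3LYP-D3(BJ)/def2-SVP in the gas phase lowers the barrier, counted from the reactant at its lowest located minimum, by 1.3 kcal/mol. The resulting value is a barrier in electronic energy with zero-point energy above the reactant at its lowest located minimum at ωB97M-V/def2-TZVP//B3LYP-D3(BJ)/def2-SVP in the gas phase that comes to 31.3 kcal/mol. With thermal terms included, going from electronic energy to enthalpy at B3LYP-D3(BJ)/def2-SVP in the gas phase lowers the barrier, counted from the reactant at its lowest located minimum, by 1.7 kcal/mol, and the computed result is a barrier in enthalpy above the reactant at its lowest located minimum at ωB97M-V/def2-TZVP//B3LYP-D3(BJ)/def2-SVP in the gas phase that comes to 30.8 kcal/mol. For the next kind, going from electronic energy to free energy (harmonic, 1 atm) at B3LYP-D3(BJ)/def2-SVP in the gas phase moves the barrier, counted from the reactant at its lowest located minimum, by 0.3 kcal/mol, which counts as about the same; the saddle point then stands at a barrier in free energy (harmonic, 1 atm) above the reactant at its lowest located minimum at ωB97M-V/def2-TZVP//B3LYP-D3(BJ)/def2-SVP in the gas phase that comes to 32.9 kcal/mol.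

The free energy can also be built with the low modes treated after Grimme. In that treatment only the entropy is touched and every other thermal term stays harmonic: the entropy of each vibration is placed between the value of a harmonic oscillator and the value of a free rotor, closer to the rotor the softer the vibration is. For this step it yields a barrier in free energy (low modes after Grimme, 1 atm) above the reactant at its lowest located minimum at ωB97M-V/def2-TZVP//B3LYP-D3(BJ)/def2-SVP in the gas phase that comes to 32.2 kcal/mol.

Next, the starting point of the count. The path that leads back from the saddle point ends in a minimum of its own on the reactant side, and counting from there the optimised structures show a barrier in electronic energy above the minimum at the reactant end of the path at ωB97M-V/def2-TZVP//B3LYP-D3(BJ)/def2-SVP in the gas phase that comes to 28.7 kcal/mol.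

What remains is the standard state, and the answer to quote for it is a barrier in free energy (low modes after Grimme, 1 M) above the reactant at its lowest located minimum at ωB97M-V/def2-TZVP//B3LYP-D3(BJ)/def2-SVP in the gas phase that comes to 32.2 kcal/mol.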